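Note to self, the step as drawn: `CO[C@]1(C)C[C@H:4]2[CH:6]=[CH:3][C@@H:9]1[N:2]=[N:8]2>>CO[C@]1(C)C[CH:4]=[CH:6][CH:3]=[CH:9]1.[N:8]#[N:2]`.

The forecaster pictured one concerted event at first sight, with electrons moving around a closed cycle. It reasoned that no diradical intermediate would be needed.

The step drawn here, read from left to right, is a retro-Diels-Alder loss of dinitrogen from the bridged adduct of an azine and an alkene or allene.

Reading the drawing: six carbon atoms make up the ring, and a nitrogen-nitrogen double bond bridges two of them. Those two are C4 and C9, with N8 on C4 and N2 on C9. C6 and C3 link them on one side through a double bond. On the other side stand a methylene group, joined to C4, and a quaternary carbon bearing the methoxy and methyl groups, joined to C9. The bonds that break are C4-N8 and N2-C9. In the product C4-C6 and C9-C3 are double bonds, C3-C6 drops to a single bond, and N8-N2 rises to a triple bond as the two nitrogens leave as dinitrogen.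

The forecaster thought that a cyclic shift of this kind should cost less than a stepwise scission would demand. It argued that the unsubstituted bicyclic parent should give up nitrogen easily under mild warming, and that the saturated bridge should not alter this much. It judged that these two points should fix the height of the barrier. The forecaster expected a very large driving force, because dinitrogen should be an exceptionally stable molecule to lose and the diene should be conjugated. It concluded that this strong drive should make the transition state early. The forecaster reasoned that each carbon-nitrogen bond would then need stretching only partway, short of full separation. It expected N2-C9 to be marginally longer than C4-N8 at the saddle, with the more substituted carbon next to C9 as its reason.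

Now the saddle point itself. The optimised structure has a single imaginary frequency of 495i cm-1. C4-N8 makes up 53% of the stretching of the two breaking bonds in the imaginary mode, and N2-C9 makes up 47% of the stretching of the two breaking bonds in the imaginary mode.

Then the lengths, one bond at a time. The path opens with a C4-N8 distance of 1.52 Å at the reactant end of the path and arrives at a C4-N8 distance of 1.82 Å at the transition state. The forecast of 2.14 Å for C4-N8 is 0.32 Å longer than the calculated value.

The partner bond runs from an N2-C9 distance of 1.52 Å at the reactant end of the path to an N2-C9 distance of 1.81 Å at the transition state. The forecast of 2.20 Å for N2-C9 is 0.39 Å longer than the calculated value. Side by side, C4-N8 at the transition state, 1.82 Å, and N2-C9, 1.81 Å, are about the same.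

Next, the height of the climb. Unless something else is named, an energy here is an electronic energy at PBE0-D3(BJ)/def2-TZVP on geometries from B3LYP-D3(BJ)/def2-SVP in the gas phase and a barrier is counted from the reactant at its lowest located minimum. The calculation gives an 8.9 kcal/mol barrier in electronic energy above the reactant at its lowest located minimum at PBE0-D3(BJ)/def2-TZVP//B3LYP-D3(BJ)/def2-SVP in the gas phase. The blind forecast of 26.0 kcal/mol for the barrier in electronic energy above the reactant at its lowest located minimum at PBE0-D3(BJ)/def2-TZVP//B3LYP-D3(BJ)/def2-SVP in the gas phase lies 17.1 kcal/mol over the calculated value. For the whole step it gives a -32.3 kcal/mol reaction energy in electronic energy between the separate, relaxed molecules of the two sides at PBE0-D3(BJ)/def2-TZVP//B3LYP-D3(BJ)/def2-SVP in the gas phase.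

What remains is where the saddle point stands along the path. Charges are IAO charges and bond orders are Wiberg bond orders in the IAO basis, at B3LYP-D3(BJ)/def2-SVP. The carbon-nitrogen bonds show C4-N8 with a bond order of 0.59 at the transition state and N2-C9 with a bond order of 0.60. Between the nitrogens the calculation puts N8-N2 with a bond order of 2.32. The carbon ring carries C4-C6 with a bond order of 1.25, C9-C3 with a bond order of 1.25 and C3-C6 with a bond order of 1.59. On average the two breaking bonds stand at 36% of their change in bond order. The path runs in one stage, and along the path C4-N8 and N2-C9 change together. The blind forecast that the transition state would be early holds: the transition state is early. PBE0-D3(BJ)/def2-TZVP puts this step's reaction energy too high: on the same geometries ωB97M-V/def2-TZVP gives -39.5 kcal/mol.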